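Which bonds have to be made and broken here? Look at the step as drawn: `CO[C:7](=[O:8])[N-:5][N+:3]#[C:6]CC(C)C>>CO[c:7]1[o:8][c:6](CC(C)C)[n:3][n:5]1`. The step drawn here, read from left to right, is a ring closure of an N-acyl nitrile imine to a 1,3,4-oxadiazole. The ring closes through the carbonyl oxygen of the alkoxycarbonyl group on nitrogen, not through that group's alkoxy oxygen. One bond has to be made, C6-O8, and none has to be broken outright. What do you have on the left? You have an open chain, and you can read it from the methoxy end: a methoxy group on C7, C7 doubly bonded to O8 and singly bonded to N5, N5 joined to N3, N3 triply bonded to C6, and C6 carrying an isobutyl group. Where are the charges? N5 bears the formal minus charge and N3 the formal plus charge, so the molecule is neutral overall. What do you have on the right? You have a five-membered ring of one oxygen, two nitrogens and two carbons, with no formal charges. What happens to the other bonds? Draw the ring with localised bonds and you see it: C7-O8 drops to a single bond, N5-C7 rises to a double bond, and C6-N3, a triple bond on the left, is a double bond on the right.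

Both levels are run on one set of geometries, from B3LYP-D3(BJ)/def2-SVP; by reaction energy is meant the difference between the reactant and the product, each at its lowest located minimum; the energies are electronic, in the gas phase. At B3LYP-D3(BJ)/def2-SVP this step's reaction energy is -19.9 kcal/mol; at B3LYP-D3(BJ)/def2-TZVP it is -19.7 kcal/mol; the shift is +0.2 kcal/mol. For this class (134 counted steps), the shift has its median at +0.9 kcal/mol; +0.1 kcal/mol to +1.4 kcal/mol holds eight of ten; this step, one of those counted, lies inside that span. With a further step of this class in hand, its reaction energy at B3LYP-D3(BJ)/def2-SVP plus 0.9 kcal/mol stands for the one at B3LYP-D3(BJ)/def2-TZVP; the margin is 0.8 kcal/mol (how far the span above reaches from its median); the margin tells how well the one level can stand in for the other in this class, not how accurate either is. Applied to this step, the rule turns -19.9 kcal/mol into -19.0 kcal/mol (plus 0.9 kcal/mol), against -19.7 kcal/mol at B3LYP-D3(BJ)/def2-TZVP, 0.7 kcal/mol away, inside the margin. On the same geometries the more reliable ωB97M-V/def2-TZVP gives this step a reaction energy of -28.5 kcal/mol.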